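What sits on the reacting atoms in `c1cc([C:8]([O:6][CH2:5][CH:4]=[CH2:7])=[CH2:3])co1>>c1cc([C:8](=[O:6])[CH2:3][CH2:7][CH:4]=[CH2:5])co1`? C8 carries a furan ring, joined through a ring carbon that has no bond to the ring oxygen; C8 also carries O6 and is double-bonded to the methylene end C3. O6 links C8 to the methylene carbon C5, and C5 carries C4, which bears one hydrogen and is double-bonded to the methylene end C7.

The step drawn here, read from left to right, is a Claisen-type [3,3]-sigmatropic rearrangement of an allyl vinyl or allyl aryl ether, sulfide or amine.

What are the two molecules? The reactant `[CH2:7]=[CH:4][CH2:5][O:6][C:8](=[CH2:3])c1ccoc1` is an ether with an allyl group and a furyl-bearing vinyl group on O6. The product `[CH2:5]=[CH:4][CH2:7][CH2:3][C:8](=[O:6])c1ccoc1` is a ketone, with O6 as its carbonyl oxygen and a chain of C3, C7, C4 and C5 on C8, ending in a double bond.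

Which bonds change? C3-C7 forms and joins the two methylene ends. O6-C5 breaks. C8-O6 rises to a double bond, and C3-C8 drops to a single bond. C4-C7 drops to a single bond, and C5-C4 rises to a double bond.

What shape do the reacting atoms take at the saddle point? They form a ring of six atoms, in a chair.

All barriers rest on electronic energies from B3LYP-D3(BJ)/def2-SVP; a solvent model enters by single points alone, on the geometries optimised in the gas phase; barriers are heights above the reactant at its lowest located minimum. From the gas phase to a conductor-like polarizable continuum model of acetonitrile this step's barrier goes from 25.0 kcal/mol to 24.2 kcal/mol; that makes a shift of -0.8 kcal/mol. Among the steps counted for the class, 2,229 in all, the same change of medium shifts the barrier by -1.2 kcal/mol in the median, and by -2.1 kcal/mol to -0.2 kcal/mol in eight of ten; this step belongs to those counted and lies within that span. With a further step of the class in view, take 1.2 kcal/mol off its barrier in the gas phase to estimate the one in the conductor-like model of acetonitrile; the margin on that is 1.0 kcal/mol (so far does the span reach from its median); the margin takes up the spread of the shift: how near a continuum model comes to a real solvent is another matter; with 1.0 kcal/mol of margin on 1.2 kcal/mol, eight cases of ten share the sign of the shift, while its size runs from -2.1 kcal/mol to -0.2 kcal/mol. For the step at hand, 25.0 kcal/mol less 1.2 kcal/mol gives 23.8 kcal/mol; the calculation in the conductor-like model of acetonitrile gives 24.2 kcal/mol; the two lie 0.4 kcal/mol apart, inside the margin; had nothing been taken off, 0.8 kcal/mol would lie between the two.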